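On seeing `n1c(c([C:3](=O)[O-:4])sc1-c1cc2c(C#N)cn(c2cc1)C(C)C)C(F)(F)F.[CH3:5][Br:8]>>FC(F)(c1c([C:3](=O)[O:4][CH3:5])sc(n1)-c1ccc2n(cc(c2c1)C#N)C(C)C)F.[Br-:8]`, the forecaster thought that O4 would attack C5 from the side opposite Br8 in one step, with bromide leaving. In kind, the step is an SN2 attack on an alkyl halide by a carboxylate.

What do the drawn structures offer? C3 carries O4, with its formal negative charge, and a second oxygen. C5 is a methyl carbon bonded to Br8. As drawn, O4-C5 forms and C5-Br8 breaks, and the products are the methyl ester and bromide.

How high should the barrier be? The forecaster reasoned that a bare carboxylate would be a strong nucleophile and that bromomethane would offer a good leaving group. The forecaster argued that the trifluoromethyl group and the large cyanoindole unit would pull charge away from O4 and spread it widely. That should leave the oxygen less basic and less nucleophilic. The forecaster reasoned that charge shared over two oxygens would have to be concentrated back onto the departing bromine. Such a change should raise the transition state. The forecaster assumed that the large polarisable framework would offset part of that increase. The forecaster concluded that the attraction between the anion and the polar bromomethane would absorb much of the intrinsic central barrier.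

How long should the two changing bonds be at the transition state? The forecaster expected the step to release energy, since a stable ester and a very stable bromide would form. That should favour a somewhat early transition state. The weakened nucleophile should move it slightly later. The forecaster expected C5-Br8 to be stretched and the forming O4-C5 to remain long.

What does the calculation say about the height? OrbMol v2 (a neural network potential) produced coordinates and energies. Numbers mean gas-phase electronic energy, counted from the isolated molecules, if nothing else is said. The calculation puts the step at a 4.9 kcal/mol barrier. The blind forecast of 3.0 kcal/mol for the barrier came out 1.9 kcal/mol too low. The path started from one starting conformer.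

What does the transition state look like? GFN2-xTB yielded charges and Wiberg bond orders. The optimised structure carries an O4-C5 bond order of 0.31 at the transition state and a C5-Br8 bond order of 0.58, alongside a C3-O4 bond order of 1.41. The same geometry has an angle O4-C5-Br8 of 176° in the transition state.

Which lengths belong to the bond that breaks? The calculation shows C5-Br8 at 1.97 Å in the path's first minimum and C5-Br8 measuring 2.41 Å at the saddle point. The forecast of 2.29 Å for C5-Br8 came out 0.12 Å too short.

And the bond that forms? The optimised structures have an O4-C5 separation of 1.47 Å at the product end and O4-C5 measuring 1.99 Å at the transition state. The forecast of 2.04 Å for O4-C5 turned out 0.05 Å too long. The potential stands in for ωB97M-V in def2-TZVPD.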